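Which bonds have to be made and broken, and between which atoms? Read them off this reaction: `CS[C:6](=[S:1])[O:2][c:3]1ccc(N(C)C(C)=O)cc1>>CS[C:6]([S:1][c:3]1ccc(N(C)C(C)=O)cc1)=[O:2]`. The step drawn here, read from left to right, is a 1,3 shift of an aryl group from oxygen to sulfur in O-aryl thiono compounds. You make C3-S1, a new bond between a ring carbon and a sulfur, and you break C3-O2, the bond between that ring carbon and an oxygen.

What is the molecule on the left? It is a dithiocarbonate. Its central carbon, C6, has three partners: S1 through a double bond, O2 through a single bond, and the sulfur of a methylthio group. S1 has C6 as its one partner on this side, and O2 links C6 to the aryl group through C3.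

And what does C3 carry? It is a ring carbon of a benzene ring, and its two ring neighbours are carbons with one hydrogen each. Where is the other substituent on the ring? It stands para to C3: an amide nitrogen that bears a methyl group and an acetyl group.

What do you find on the right? The molecule is again a dithiocarbonate, with its aryl group on sulfur. O2-C6 rises to a double bond and C6-S1 drops to a single bond, which gives C6 a carbonyl oxygen. S1 now links C6 to C3, and O2 has C6 as its one partner.

A reaction energy is the difference between the reactant and the product, each at its lowest located minimum; electronic energies in the gas phase are used throughout; the two levels differ in how the energy is computed, not in the structures: the geometries are those of B3LYP-D3(BJ)/def2-SVP. For this step the calculation gives a reaction energy of -13.5 kcal/mol at B3LYP-D3(BJ)/def2-SVP and of -14.9 kcal/mol at ωB97M-V/def2-TZVP, a shift of -1.4 kcal/mol. In this class, with 253 steps counted, the shift has a median of -1.4 kcal/mol, eight of ten from -1.9 kcal/mol to -1.0 kcal/mol; among those counted, this step lies inside that span. With a further step of this class in hand, the estimate of the reaction energy at ωB97M-V/def2-TZVP is the value at B3LYP-D3(BJ)/def2-SVP less 1.4 kcal/mol, with a margin of 0.5 kcal/mol, that span's farthest reach from its median; that margin is on the change of level alone. On this step -13.5 kcal/mol less 1.4 kcal/mol gives -14.9 kcal/mol, which is the value computed at ωB97M-V/def2-TZVP to the tenth; taken over unchanged, the value at B3LYP-D3(BJ)/def2-SVP would lie 1.4 kcal/mol from the one at ωB97M-V/def2-TZVP.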